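Draw the two reactions side by side and the furan is the same in both: `CO[c:8]1[cH:5][cH:7]o[cH:6]1`, with its methoxy group on C8 and a hydrogen on each of C5, C6 and C7. C6 and C7 are the two ring carbons bonded to the furan oxygen, and these are the carbons that take on the new partner. That partner is a carbonyl compound, `C[CH:2]=[O:9]` in one case and `COC(=O)[CH:2]=[O:9]` in the other. Two bonds form: C7-C2 and C6-O9. C2 is the carbonyl carbon and O9 the carbonyl oxygen, so the carbon-oxygen double bond adds across the furan, and C2-O9 drops to a single bond. The reacting atoms form a ring of six atoms at the transition state.

The one thing changed is the group on C2: a methyl group in the methyl member, a methoxycarbonyl group in the methoxycarbonyl member. It sits directly on an atom that gains a bond, right beside the carbonyl that reacts.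

The forecaster reasoned that the methoxy group would enrich the furan and that the outcome would depend on how electron-poor the carbonyl partner was. The forecaster argued that the ester group would withdraw electrons strongly from the neighbouring carbonyl and would make C2 a much better target for the incoming furan carbon. The forecaster thought that the empty orbital of that carbonyl would lie lower in energy. The methyl group was thought to donate weakly and to leave its carbonyl comparatively unactivated. The forecaster expected the methoxycarbonyl member to have the lower barrier. It guessed a definite size for the gap as well.

Barriers are counted from the separated molecules; unless something else is named they are given in electronic energy, in the gas phase, at ωB97M-V/def2-TZVP//B3LYP-D3(BJ)/def2-SVP. The blind forecast that the methoxycarbonyl member would have the lower barrier holds: the barrier in electronic energy above the separated molecules at ωB97M-V/def2-TZVP//B3LYP-D3(BJ)/def2-SVP in the gas phase for the methoxycarbonyl member, 14.0 kcal/mol, is lower than that for the methyl member, 26.1 kcal/mol. As to the size of the gap, the blind forecast of 5.0 kcal/mol for the gap by which the methoxycarbonyl member would lie below the other, both barriers taken in electronic energy above the separated molecules at ωB97M-V/def2-TZVP//B3LYP-D3(BJ)/def2-SVP in the gas phase, came out 7.1 kcal/mol too small. Member against member, the barrier in electronic energy above the separated molecules at ωB97M-V/def2-TZVP//B3LYP-D3(BJ)/def2-SVP in the gas phase of the methoxycarbonyl member lies 12.1 kcal/mol below that of the methyl member. For comparison, the barrier in electronic energy above the separated molecules at B3LYP-D3(BJ)/def2-SVP in the gas phase for the methoxycarbonyl member, 11.7 kcal/mol, is lower than that for the methyl member, 24.2 kcal/mol.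

Now to the two transition states, one bond at a time. The changed group stands on C2. The bond to ask about next is C7-C2, the new bond at that very atom. C7-C2 at the transition state of the methoxycarbonyl member, 1.94 Å, is longer than that bond at the transition state of the methyl member, 1.87 Å. Bond orders are Wiberg bond orders in the IAO basis, at B3LYP-D3(BJ)/def2-SVP. Counting that way, the share of its change in bond order that C7-C2 has made at the transition state of the methyl member, 63%, is larger than that at the transition state of the methoxycarbonyl member, 57%.

The other new bond runs from the carbonyl oxygen O9 to C6, on the other side of the furan oxygen. C6-O9 at the transition state of the methoxycarbonyl member, 1.96 Å, is shorter than that bond at the transition state of the methyl member, 2.02 Å. In bond order, the share of its change in bond order that C6-O9 has made at the transition state of the methyl member, 40%, and that at the transition state of the methoxycarbonyl member, 43%, are about the same. Inside the methyl member the two new bonds can be set against each other: C7-C2 is further along than C6-O9 at the transition state of the methyl member. As for where the saddle point lies on the path, the transition state is central in both members.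

The step ends at the bridged products, `CO[C:8]1=[CH:5][C@H:7]2O[C@@H:6]1[O:9][C@H:2]2C` and `COC(=O)[C@H:2]1[O:9][C@@H:6]2O[C@H:7]1[CH:5]=[C:8]2OC`, each with a double bond between C5 and C8 and the methoxy group still on C8. For the whole step, the reaction energy in electronic energy between the separate, relaxed molecules of the two sides at ωB97M-V/def2-TZVP//B3LYP-D3(BJ)/def2-SVP in the gas phase for the methyl member, -3.2 kcal/mol, is higher than that for the methoxycarbonyl member, -9.4 kcal/mol.

Does the C7-C2 distance at the transition state go along with the barrier here?

In this pair the lower barrier in electronic energy above the separated molecules at ωB97M-V/def2-TZVP//B3LYP-D3(BJ)/def2-SVP in the gas phase goes with the longer C7-C2 distance at the transition state.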